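`C/[N:5]=[N+:3](\C)[N-:1]C(=O)C(F)(F)F.CS[C:9]#[C:2]C>>CS[C:9]1=[C:2](C)[N:1](C(=O)C(F)(F)F)[N:3](C)[N:5]1C`

`CC(=O)[N-:1]/[N+:3](C)=[N:5]/C.CS[C:9]#[C:2]C>>CS[C:9]1=[C:2](C)[N:1](C(C)=O)[N:3](C)[N:5]1C`

One class holds both reactions shown: taken from left to right as drawn, either one is a 1,3-dipolar cycloaddition of an azimine to an alkyne.

Same in both reactions: the alkyne, with a methylthio group on C9 and a methyl group on C2, and the azimine chain N5-N3-N1, with a methyl group on N5 and another on N3. Left-hand side of the trifluoroacetyl member: that alkyne plus the azimine with a trifluoroacetyl group on N1. Left-hand side of the acetyl member: the alkyne plus the azimine with an acetyl group on N1. As drawn, each azimine has a formal plus charge on N3 and a formal minus charge on N1. Each right-hand side is one molecule with no formal charges, built around a five-membered ring that runs N1, N3, N5, C9, C2.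

Two bonds form: N5-C9 and N1-C2. Neither has a counterpart on the left-hand side. The N5-N3 double bond drops to a single bond. C9-C2, drawn triple on the left, is drawn double on the right.

The changed group is the acyl group on N1, and it stays on N1 on both sides. Its carbonyl carbon is bonded to N1, an atom whose bonds change. What differs is what that carbon carries: a trifluoromethyl group in the trifluoroacetyl member, a methyl group in the acetyl member, each next to the carbon on N1 and not on an atom whose bonds change.

The same structures, those optimised at B3LYP-D3(BJ)/def2-SVP, are used at both levels; two reaction energies within 1.0 kcal/mol of each other are too close to call; otherwise the more negative one is named as the lower; right-hand side less left-hand side, taken between the separate, relaxed molecules of the two sides: that is either member's reaction energy; only the level changes; the reaction energies stay electronic and in the gas phase.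

At B3LYP/def2-SVP the trifluoroacetyl member shows a reaction energy of -56.0 kcal/mol, the acetyl member one of -57.9 kcal/mol, so that the acetyl member lies 1.9 kcal/mol lower.

Taken at B3LYP-D3(BJ)/def2-SVP, the reaction energy is -67.3 kcal/mol in the trifluoroacetyl member's case and -68.9 kcal/mol in the acetyl member's; the two differ by 1.6 kcal/mol, with the acetyl member the lower.

The difference, the acetyl member's reaction energy less the trifluoroacetyl member's, is itself a reaction energy: that of a formal exchange, the acetyl member's reaction run forwards and the trifluoroacetyl member's run backwards.

Between B3LYP/def2-SVP and B3LYP-D3(BJ)/def2-SVP the shifts in reaction energy are -11.3 kcal/mol for the trifluoroacetyl member, -11.0 kcal/mol for the acetyl member; the difference reads -1.9 kcal/mol at B3LYP/def2-SVP and -1.6 kcal/mol at B3LYP-D3(BJ)/def2-SVP and so changes by 0.3 kcal/mol.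

For this class the count runs over 570 pairs, which draw on 377 reactions: by size, reaction energies shift by 8.0 kcal/mol in the median and differences change by 0.4 kcal/mol; eight in ten differences change by no more than 0.9 kcal/mol; a lower member can be named at B3LYP/def2-SVP in 460 pairs: at B3LYP-D3(BJ)/def2-SVP the same member is lower in 424, the other in none, and the call is too close in 36; this pair is part of that count.

On a further pair from this class, the difference at B3LYP/def2-SVP is kept as the estimate at B3LYP-D3(BJ)/def2-SVP, with 0.9 kcal/mol either way covering eight cases out of ten; the lower member stays the lower in 424 of 460 pairs that can be ranked; for a single reaction energy the median shift is 8.0 kcal/mol, two times the difference's 0.4 kcal/mol or more; agreement between the two settings is counted; the accuracy of either level is a separate matter.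

Held against that rule, this pair's difference changes by 0.3 kcal/mol, within the rule's 0.9 kcal/mol; the acetyl member stays the lower member, at B3LYP/def2-SVP and at B3LYP-D3(BJ)/def2-SVP.

How often such an estimate holds was counted on some computed cases of the class; for further cases it may hold less often.

On the same geometries the more reliable ωB97M-V/def2-TZVP gives reaction energies of -64.3 kcal/mol for the trifluoroacetyl member and -67.1 kcal/mol for the acetyl member.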